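Let us begin with the drawn structures, and here they are: `C(NCCCC[C@H](N)CS)(c1ccc(-[c:4]2[n:8][n:5][c:9]([n:2][n:3]2)C)cc1)=O.[CH2:1]=[CH:6]OC>>[C@:4]12(c3ccc(C(=O)NCCCC[C@@H](CS)N)cc3)[N:8]=[N:5][C@@:9]([N:2]=[N:3]1)(C)[C@@H:6](OC)[CH2:1]2`. On the left you see the substrate and the methyl vinyl ether. The substrate has a six-membered ring of four nitrogens and two carbons. One ring carbon, C9, carries a methyl group; the other, C4, carries an aryl group with an amide side chain. In the ether, C6 carries the methoxy group and C1 is the methylene end. What has to happen? Two bonds form, C4-C1 and C9-C6, and you get a bicycle with C4 and C9 as its bridgeheads. In the product, C1-C6 turns into a single bond, N2-N3 and N8-N5 each rise to a double bond, and N3-C4, C4-N8, C9-N2 and C9-N5 each drop to a single bond.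

Read left to right, the step is a cycloaddition of an alkene to a tetrazine, as far as the bicycle that still holds nitrogen.

What could you say from the drawing? The forecaster saw the drawings, the bonds that change, the method and the questions, and no number. The forecaster reasoned that the methoxy group would make C1 the nucleophilic end of the alkene. C1 should then bond to C4 more readily than C6 bonds to C9. The forecaster thought the aryl group on C4 could help with charge building up in the ring. The forecaster pictured partial cationic character on C6, stabilised by the oxygen lone pair. The forecaster judged that the methyl group on C9 would hinder the bond to C6. It expected a clearly uneven transition state, with C9-C6 noticeably longer than C4-C1.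

And what of the barrier? The forecaster argued that the four ring nitrogens would activate the tetrazine strongly. The methyl group should deactivate the ring mildly. The forecaster reasoned that an electronic energy would carry no entropy penalty and that dispersion attraction between the partners would bring the value down. The forecaster inferred a single figure for the barrier from these points.

Now to the calculation.

Behind both geometries and energies stands the neural network potential OrbMol v2. The potential was fitted to ωB97M-V/def2-TZVPD. Geometries and energies both carry a correction from a small network trained on similar steps at the potential's target DFT level. The measure is gas-phase electronic energy, from the separate molecules.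

How large is the barrier? The calculation arrives at a 15.7 kcal/mol barrier. The blind guess of 9.0 kcal/mol for the barrier came out 6.7 kcal/mol too low. The drawn step as a whole has a reaction energy of -16.5 kcal/mol between the separate, relaxed molecules of both sides. The barrier comes from one initial conformer.

How far have the bonds changed at the transition state? GFN2-xTB supplied both the charges and the Wiberg bond orders. The two new bonds show a bond order of 0.41 for C4-C1 in the transition structure and a bond order of 0.26 for C9-C6. For the bond between the alkene carbons you read a bond order of 1.43 for C1-C6. Around C4, the ring bonds show a bond order of 1.17 for N3-C4 and a bond order of 1.19 for C4-N8. Around C9, you find a bond order of 1.24 for C9-N2 and a bond order of 1.24 for C9-N5. The two nitrogen-nitrogen bonds show a bond order of 1.56 for N2-N3 and a bond order of 1.54 for N8-N5.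

Now for the lengths. The product gives you the scale: it has C4-C1 measuring 1.55 Å in the path's last minimum, beside C9-C6 at 1.56 Å at the end of the path. What about the saddle point itself? The optimised structure shows C4-C1 measuring 2.00 Å in the transition state. The forecast of 2.05 Å for C4-C1 turned out 0.05 Å too long. Next comes C9-C6 measuring 2.20 Å at the transition state. The forecast of 2.45 Å for C9-C6 proved 0.25 Å too long.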